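Here is the molecule from your question about spinning its dichlorophenyl ring: `CN(C)C1=N[C@H:3]([c:4]2cn(-c3ccc([N+](=O)[O-])cc3)[n:5][c:1]2-[c:7]2[cH:2]cc(Cl)c[c:9]2[Cl:8])N=C(N)N1`. Energies and structures were taken from OrbMol v2, a neural network potential. Start at the dimethylamino group, on the far left of the drawing. It sits on a dihydrotriazine ring that also carries an amino group. Walk round that ring to its saturated carbon, which holds H3 and bonds to C4 of a pyrazole ring. Follow the pyrazole round: one of its nitrogens carries a nitrophenyl group, the neighbouring nitrogen is N5, and next comes C1. At C1 you reach the moving part, the bond C1-C7 to the dichlorophenyl ring, where C9 holds Cl8 and C2 holds H2. What happens here is the passage of two linked aromatic rings through one plane. Of the four atoms beside the axis, C4 bears a branched alkyl carbon, N5 is bare, C9 bears a chlorine and C2 bears a hydrogen. Going through the plane brings C4 past C2 and N5 past C9. A second flat form, C4 beside C9, was left out.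

The drawing leaves some things open. How far do the ring planes stand apart at each point? Does the joining bond change as the ring turns? Which contacts tighten on each edge? What does the passage cost?

Take the geometry first. The twist about C1-C7 is about 75° before the turn, 1° at the transition state and about 55° after the turn. At the saddle point the dihedral angle C4-C1-C7-C9 comes to 180°. C1-C7 stays at 1.48 Å throughout. The angle C4-C1-C7 goes from 127° through 130° at the saddle point to 128°. On the edge where C4 faces C2, the closest contact at the saddle point is H3···H2 at 2.02 Å. At the transition state, where N5 meets C9, N5···Cl8 is down to 2.87 Å. The potential aims to copy ωB97M-V in def2-TZVPD.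

Now for the cost of the passage. Numbers mean gas-phase electronic energy, counted from the first minimum, where nothing else is named. The turn meets a 5.8 kcal/mol barrier in electronic energy. The path was traced from a single initial conformer. Adding thermal terms gives a free energy barrier of 7.0 kcal/mol at 298 K (low modes treated after Grimme). The end lies 1.5 kcal/mol above the start in electronic energy. In free energy at 298 K, end minus start is 2.0 kcal/mol.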